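Both sides of this step keep the imidazole ring with its isopropyl groups, the benzene ring, and the hydrazone arm that ends in a urea and a dimethylphenyl ring. Here is the step: `[Au+:5]<-1(<-[C:3]2N(C=CN2C(C)C)C(C)C)<-[C:2](#[C:4]1C)c1ccc(cc1[NH2:1])/C(=N/NC(Nc1c(cccc1C)C)=O)C>>[Au:5](<-[C:3]1N(C=CN1C(C)C)C(C)C)[C:2]1c2ccc(cc2[NH2+:1][C:4]=1C)/C(=N/NC(=O)Nc1c(cccc1C)C)C`. At the start Au5 holds a diisopropyl imidazolylidene carbene. Au5 also holds the alkyne C2-C4 side-on; C4 carries a methyl group, C2 sits on the benzene ring, and the neighbouring ring carbon carries the amine N1. What happens here is the closure of a five-membered ring by a neighbouring heteroatom on a gold-bound alkyne. In the drawing C4-N1 forms while Au5-C4 breaks. OrbMol v2 (a neural network potential) provided both energies and geometries. The system holds a single positive charge overall, and the counterion was left out.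

The forecaster had the structures, the type of step, the method and a remark on the start, but no number. The forecaster took the carbene for a strong donor of only moderate bulk, one that gave the vinyl gold product firm support while its isopropyl groups added little steric cost. It judged C4 polarised enough to accept N1, but the closure looked strained: N1 had to reach C4 at a poor angle, which meant the alkyne had to bend hard and gold had to slip from its side-on seat onto C2. That slippage, it reasoned, made up most of the barrier, and a weak aniline nitrogen, weakened further by the hydrazone arm, pointed to a moderate climb. The forecaster reasoned that the product kept the charge on an ammonium nitrogen with two hydrogens, with no base to take a proton, and that the aryl amine lost its conjugation while the new ring was not yet a true aromatic indole. A strong gold-carbon bond and the new carbon-nitrogen bond offset this, leaving the forecaster with only mild exothermicity in view. For a weak nucleophile it pictured a fairly late saddle, with N1 well on its way to C4 and Au5-C4 stretched from its starting length.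

OrbMol v2 aims to copy ωB97M-V/def2-TZVPD, and a small network taught at that level on like steps corrected the electronic energies. The electronic energies hold no zero-point energy. Gas-phase electronic energy is meant, measured from the starting form, if nothing else is said. The step climbs over a 14.1 kcal/mol barrier in electronic energy. The barrier comes from one starting conformer. Counted from the start, the final form is 6.9 kcal/mol lower in electronic energy. The step also carries a free energy barrier of 15.3 kcal/mol at 298 K and one atmosphere (Grimme's treatment of low modes), and the free energy of the step at 298 K comes to -1.6 kcal/mol. Thermal terms stem from the potential without the correction.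

Take the geometry next. In the end structure the new ring holds C2, C4, N1 and a pair of benzene carbons, N1 carries two hydrogens and the charge, and Au5 sits between C2 and the carbene carbon C3. C4-N1 runs from 2.30 Å at the saddle to 1.52 Å in the product form. Au5-C4 stands at 2.71 Å at the transition state, against 2.23 Å in the reactant form and 3.06 Å in the product form. Au5-C2 runs from 2.22 Å through 2.09 Å at the saddle to 2.05 Å, and C2-C4 reads 1.26 Å in the transition structure, against 1.23 Å in the reactant form and 1.34 Å in the product form. The angle Au5-C2-C4 passes from 75° in the reactant form to 105° in the transition state and to 129° in the product form, and the angle C3-Au5-C2 is 176° at the transition state and 178° in the product form.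

The forecast of 14.0 kcal/mol for the barrier in electronic energy was 0.1 kcal/mol too low, and the guess of -4.0 kcal/mol for the end minus the start in electronic energy proved 2.9 kcal/mol too high. The guess for C4-N1 in the transition state, 2.02 Å, came out 0.28 Å too short, and on Au5-C4 in the transition state the forecaster said 2.62 Å, which is 0.09 Å too short.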